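`O=[C:9](O[NH:2][C:8](=O)O)[NH2:3]`

Look at the ring of four atoms in which everything happens: N2, C9, N3 and C8 are the reacting atoms, and at the saddle point they close up into a ring of four. Here is the step as drawn: `O=[C:9](O[NH:2][C:8](=O)O)[NH2:3]>>O=[C:8](O)[NH2:3].O=[C:9]1O[NH:2]1`.

Where do these atoms sit in the reactant `O=[C:9](O[NH:2][C:8](=O)O)[NH2:3]`? C9 is a carbonyl carbon that carries the amino nitrogen N3 and an oxygen; that oxygen is bonded to N2, and N2 is bonded to C8, the carbon of a carboxylic acid group. Now read the products. In `O=[C:8](O)[NH2:3]` the amino nitrogen is attached to C8. In `O=[C:9]1O[NH:2]1` you find C9, its oxygen and N2 in a ring of three atoms.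

Which bonds must change, then? You can count four. N2-C9 forms and C8-N3 forms. C9-N3 breaks and N2-C8 breaks. The two carbons exchange their nitrogen partners, and one molecule becomes two.

How high is the barrier for such an exchange, and how does the number move when you change the level of theory? Let us fix the convention before any energy appears: what follows is electronic energy at B3LYP-D3(BJ)/def2-SVP in the gas phase wherever nothing else is named, with each barrier counted from the minimum at the reactant end of the path.

For the climb to the saddle point, the calculation gives the following result: with the saddle point and the minima on both sides kept as optimised at B3LYP-D3(BJ)/def2-SVP, the barrier in electronic energy above the minimum at the reactant end of the path in the gas phase comes to 77.6 kcal/mol at B3LYP-D3(BJ)/def2-SVP, 76.0 kcal/mol at M06-2X/def2-TZVP and 75.7 kcal/mol at ωB97M-V/def2-TZVP.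

What about the two ends of the path? For the geometry's own level the calculation gives a reaction energy of 26.6 kcal/mol in electronic energy between the minima at the two ends of the path at B3LYP-D3(BJ)/def2-SVP in the gas phase. Next you get a reaction energy of 26.8 kcal/mol in electronic energy between the minima at the two ends of the path at M06-2X/def2-TZVP//B3LYP-D3(BJ)/def2-SVP in the gas phase. Then comes a reaction energy of 25.2 kcal/mol in electronic energy between the minima at the two ends of the path at ωB97M-V/def2-TZVP//B3LYP-D3(BJ)/def2-SVP in the gas phase.

Now you can set each of the other two levels against the one that found the geometry, taking them in the same order. According to the calculation, going from B3LYP-D3(BJ)/def2-SVP to M06-2X/def2-TZVP//B3LYP-D3(BJ)/def2-SVP, in electronic energy in the gas phase, lowers the barrier, counted from the minimum at the reactant end of the path, by 1.6 kcal/mol. Likewise, going from B3LYP-D3(BJ)/def2-SVP to ωB97M-V/def2-TZVP//B3LYP-D3(BJ)/def2-SVP, in electronic energy in the gas phase, lowers the barrier, counted from the minimum at the reactant end of the path, by 1.9 kcal/mol.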